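On seeing `C(OC)(=O)[C@H]1Cc2n(cn[c:8]2[Cl:1])C(=O)N1.C1CC[NH:3]C1>>n1cn2c([c:8]1[NH+:3]1CCCC1)C[C@@H](NC2=O)C(=O)OC.[Cl-:1]`, the forecaster reasoned that two neutral reactants should give an ammonium and chloride ion pair. The step is an attack by a neutral amine on a chlorine-bearing heteroaryl carbon. C8 is a member of the five-membered ring and bears Cl1, and N3 is the nitrogen of the pyrrolidine. C8-N3 forms and C8-Cl1 breaks.

In the gas phase, only the contact between the ions should ease that charge separation. The forecaster judged the ring to be only modestly activated. It reasoned that attack at C8 would push electron density mainly onto the neighbouring ring carbon, and that little of it would reach the adjacent ring nitrogen. The acylated ring nitrogen should help by withdrawing electrons, but the forecaster thought this effect remote and partial. The forecaster assumed that the ester group would matter little behind its saturated carbon. It also judged an imidazole to be a poorer electron acceptor than a nitro-substituted benzene.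

The forecaster expected no stable addition intermediate. It pictured a single concerted event with one saddle point and a near tetrahedral ring carbon. The ammonium hydrogen on N3 should lean toward the departing chloride, and that contact should give some electrostatic relief to the barrier. The forecaster argued that the charge separation should make the transition state late. There the C8-N3 bond should be largely formed, and the C8-Cl1 bond should be well stretched.

Behind geometries and energies stands OrbMol v2, a neural network potential. The scale is gas-phase electronic energy, from the two partners' complex. For this step the computation returns a barrier of 38.1 kcal/mol. The blind guess of 42.0 kcal/mol for the barrier lies 3.9 kcal/mol over the calculated value. The energy balance of the step is a reaction energy of -19.7 kcal/mol, between the path's two minima, with the products still together as an ion pair. Only one starting conformer and arrangement of the partners was followed.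

Next comes the geometry of the two changing bonds. Bond orders (Wiberg) and charges were taken from GFN2-xTB. The saddle point shows C8-N3 with a bond order of 0.49 at the saddle and C8-Cl1 with a bond order of 0.69. The product carries C8-N3 at 1.44 Å at the end of the path, and the optimised saddle point has a C8-N3 separation of 1.81 Å in the transition state. The forecast of 1.70 Å for C8-N3 is 0.11 Å shorter than the calculated value. The substrate has C8-Cl1 of length 1.72 Å at the path's start, and the saddle point has C8-Cl1 of length 1.98 Å in the transition structure. The forecast of 2.35 Å for C8-Cl1 is 0.37 Å longer than the calculated value. The potential was fitted to ωB97M-V with def2-TZVPD. To match DFT on like steps, the energy of the saddle point was lowered by three tenths of a kcal/mol.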